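Hydrogen alone sits on the two carbon ends of the nitrile ylide `C#[N+][CH2-]`, and the alkene `CC1=CC1` carries a methyl group on one carbon of its double bond, with a ring methylene bonded to both alkene carbons. In labelled form the step is `[CH:8]#[N+:5][CH2-:7].C[C:3]1=[CH:2]C1>>C[C@@:3]12C[C@@H:2]1[CH:8]=[N:5][CH2:7]2`. As drawn, from left to right, this step is a 1,3-dipolar cycloaddition of a nitrile ylide to an alkene.

In the ylide, C8 bears one hydrogen and is triply bonded to N5, which carries the formal positive charge. N5 is also bonded to C7, a methylene carbon with the formal negative charge. The alkene is a cyclopropene: its three-membered ring consists of C2, C3 and one methylene carbon, and the double bond between C2 and C3 lies inside that ring. C2 bears one hydrogen and C3 bears the methyl group, so the two alkene carbons differ as drawn. The methine carbon C8 bonds to the hydrogen-bearing C2, and the methylene carbon C7 bonds to the methyl-bearing C3. Two bonds form, C8-C2 and C7-C3, and C2-C3 drops to a single bond. The product `C[C@:3]12[CH2:7][N:5]=[CH:8][C@H:2]1C2` has a new five-membered ring of C2, C3, C7, N5 and C8, fused to the three-membered ring through the shared C2-C3 bond. C8 and N5 are joined by a double bond, and both formal charges are gone. C3 now bears four carbon neighbours, among them the methyl group, and C2 retains its hydrogen.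

Electronic energies in the gas phase, barriers from the separated molecules; both levels on geometries from B3LYP-D3(BJ)/def2-SVP. This step's barrier reads 2.9 kcal/mol at B3LYP-D3(BJ)/def2-SVP and 5.2 kcal/mol at ωB97M-V/def2-TZVP, a move by +2.3 kcal/mol. Over 104 steps of the class, computed alike, that change has a median of +2.7 kcal/mol; its middle eight tenths run from +2.2 kcal/mol to +3.2 kcal/mol: this step lies inside that span. The barrier at B3LYP-D3(BJ)/def2-SVP with the class's median added came within 0.5 kcal/mol of the barrier at ωB97M-V/def2-TZVP in eight of ten or more of these steps: allow for as much on a next step of the class. For this step too the sum came within the allowance: 5.6 kcal/mol, 0.4 kcal/mol from its barrier at ωB97M-V/def2-TZVP; without the median added the miss is 2.3 kcal/mol; this step is itself among the 104 steps counted.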